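`CO[C@H:4]1[CH:9]=[C:6](Cc2ccccc2)[C:3]1=O`

A: Start with the bonds. C3-C4 breaks. C3-C6 rises to a double bond, C9-C4 rises to a double bond, and C6-C9 drops to a single bond. No new bond forms between atoms that were apart.

B: And the molecule that carries them?

A: The reactant holds a ring of four atoms. Its members are C3, C4, C9 and C6. C3 carries the carbonyl oxygen, C4 carries the methoxy group and a hydrogen, C9 carries a hydrogen, and C6 carries the benzyl group.

B: What comes out of it?

A: An open chain. C4 and C9 now share a double bond, C6 is joined by a double bond to C3, and C3 is joined by a double bond to its oxygen.

B: Do the two paths differ in their bonds?

A: They share one list of changing bonds and go by the name of the new alkene. The E-alkene path is `CO[C@H:4]1[CH:9]=[C:6](Cc2ccccc2)[C:3]1=O>>CO/[CH:4]=[CH:9]/[C:6](Cc1ccccc1)=[C:3]=O`, and the Z-alkene path is `CO[C@@H:4]1[CH:9]=[C:6](Cc2ccccc2)[C:3]1=O>>CO/[CH:4]=[CH:9]\[C:6](Cc1ccccc1)=[C:3]=O`. In the E-alkene product, the methoxy group on C4 and the atom C6 on C9 lie on opposite sides of the double bond. In the Z-alkene product, they lie on the same side. The two reactants are drawn with opposite handedness at C4, as mirror images, but either enantiomer can take either path.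

B: Then the questions are plain. Where on the path does each saddle point stand? How high is each barrier? Which of the two has the lower one, and by how much? And do the transition states differ in how far C3-C4 has gone, or in the charges on C3 and C4?

A: Take the position on the path. The charges are IAO charges and the bond orders are of Wiberg's kind, in the IAO basis, at B3LYP-D3(BJ)/def2-SVP. In the calculation, the transition state is central in both paths.

B: Now the energies. What do they refer to?

A: The level is ωB97M-V/def2-TZVP//B3LYP-D3(BJ)/def2-SVP in the gas phase and the energies are given in electronic energy, unless something else is named; a barrier is counted from the reactant at its lowest located minimum.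

B: And the height of each barrier?

A: As computed, going from the Z-alkene path to the E-alkene path lowers the barrier in electronic energy above the reactant at its lowest located minimum at ωB97M-V/def2-TZVP//B3LYP-D3(BJ)/def2-SVP in the gas phase by 10.6 kcal/mol, from 37.9 kcal/mol to 27.3 kcal/mol.

B: What is the verdict between the two?

A: The E-alkene path is favoured over the Z-alkene path, of the paths computed.

B: Set the transition states side by side, then: the breaking bond C3-C4 and the charges on its two carbons.

A: The two paths are about the same in the share of its change in bond order that C3-C4 has made, the charge on C3 and the charge on C4, all at the transition state.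

B: And the two products, measured against their reactants? The chains carry the same groups and differ in the name of the alkene.

A: The reaction energy in electronic energy between the separate, relaxed molecules of the two sides at ωB97M-V/def2-TZVP//B3LYP-D3(BJ)/def2-SVP in the gas phase on the Z-alkene path, -1.6 kcal/mol, and that on the E-alkene path, -1.3 kcal/mol, are about the same.

B: One last question: what barriers stand at the level on which the geometries were optimised?

A: There, the barrier in electronic energy above the reactant at its lowest located minimum at B3LYP-D3(BJ)/def2-SVP in the gas phase on the E-alkene path, 23.2 kcal/mol, is lower than that on the Z-alkene path, 32.6 kcal/mol.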